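`CCc1cccc([C:1]#[N+:5][S-:4])c1.Cl[C:9]#[CH:3]`

The carbon C1 of the nitrile sulfide `CCc1cccc([C:1]#[N+:5][S-:4])c1` carries a phenyl ring, and that ring has an ethyl group as its one other substituent, meta to C1. From C1 the dipole runs through N5, which bears the formal positive charge, to S4, which bears the formal negative charge and has no substituent. The second molecule, `Cl[C:9]#[CH:3]`, is a terminal alkyne: its carbon C9 carries a chlorine atom and its carbon C3 carries a hydrogen atom. The two molecules meet end to end, the two termini of the dipole against the two carbons of the alkyne. C1-C9 forms between the carbon end of the dipole and the chlorine-bearing carbon of the alkyne, and S4-C3 forms between the sulfur end and the hydrogen-bearing carbon. In the same step, the triple bond C1-N5 drops to a double bond and the triple bond C9-C3 drops to a double bond. The product `CCc1cccc(-[c:1]2[n:5][s:4][cH:3][c:9]2Cl)c1` holds a new five-membered isothiazole ring. In it, the aryl ring, the chlorine atom and the hydrogen atom stand on the adjacent carbons C1, C9 and C3 in that order.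

We have computed 37 reactions of this reaction's class ourselves and counted them into a card (a summary in numbers, counted over reactions of one class); as drawn, each of them is a 1,3-dipolar cycloaddition of a nitrile sulfide to an alkyne; they all pair a nitrile sulfide with a terminal alkyne; the card takes, of each reaction, the path that bonds the substituted carbon of the alkyne to the carbon end of the dipole. The setting: electronic energy, ωB97M-V/def2-TZVP//B3LYP-D3(BJ)/def2-SVP, the gas phase; a barrier is measured from the separated molecules. Half of the card's barriers lie under 11.8 kcal/mol, half over it; the middle eight tenths reach from 10.7 kcal/mol to 12.5 kcal/mol. As an estimate for a member left out, the median of the others has a mean absolute error of 0.6 kcal/mol; for 100% of the members it lies within two kcal/mol. Left out in its turn, this reaction is given 11.8 kcal/mol. The calculation on this reaction itself puts the barrier at 12.1 kcal/mol. This barrier lies inside the span in which eight of ten of the card's barriers lie. At 0.3 kcal/mol too low, the estimate's miss is smaller than the card's mean error of 0.6 kcal/mol. At the saddle point, C1-C9 spans 2.38 Å to 2.40 Å over the card's middle eight tenths, is estimated at 2.38 Å and calculated at 2.38 Å; S4-C3 spans 2.66 Å to 2.68 Å over the card's middle eight tenths, is estimated at 2.67 Å and calculated at 2.66 Å.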